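`Cl[C:5]1=[CH:8][CH:9]=[CH:3]C1.CO/[CH:4]=[CH:1]/C=O`

Both reactions start from the same diene, `Cl[C:5]1=[CH:8][CH:9]=[CH:3]C1`, which carries chlorine on C5, one end of the diene; C3 is the other end. Each dienophile has an aldehyde group on C1, and C1 is joined by its double bond to C4. The methoxy member uses `CO/[CH:4]=[CH:1]/C=O`, the trifluoromethyl member `O=C/[CH:1]=[CH:4]/C(F)(F)F`. The one change is the group on C4, an atom that gains a bond in the step. C3-C4 forms, C5-C1 forms in the same step, C8-C9 rises to a double bond, and C5-C8, C3-C9 and C1-C4 drop to single bonds. The path is exo, with the aldehyde group s-cis to the C1-C4 double bond, and the reacting atoms form a ring of six atoms.

What should the group on C4 do? The forecaster judged the electron demand of the dienophile to be decisive. The forecaster reasoned that the trifluoromethyl group would reinforce the aldehyde and leave the dienophile electron-poor, with its empty orbital closer to the filled orbital of the diene. It reasoned that the methoxy group would donate into the double bond and partly quench the activation by the carbonyl. The forecaster concluded that the trifluoromethyl member would have the lower barrier, and it guessed a size for the gap between the two.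

Unless something else is named, an energy here is an electronic energy at ωB97M-V/def2-TZVP on geometries from B3LYP-D3(BJ)/def2-SVP in the gas phase, and a barrier is counted from the separated molecules. The blind forecast that the trifluoromethyl member would have the lower barrier holds: the barrier in electronic energy above the separated molecules at ωB97M-V/def2-TZVP//B3LYP-D3(BJ)/def2-SVP in the gas phase for the methoxy member, 21.8 kcal/mol, is higher than that for the trifluoromethyl member, 9.7 kcal/mol. For the size of the gap, the blind forecast of 5.0 kcal/mol for the gap by which the trifluoromethyl member would lie below the other, both barriers taken in electronic energy above the separated molecules at ωB97M-V/def2-TZVP//B3LYP-D3(BJ)/def2-SVP in the gas phase, came out 7.1 kcal/mol too small. In the calculation, the barrier in electronic energy above the separated molecules at ωB97M-V/def2-TZVP//B3LYP-D3(BJ)/def2-SVP in the gas phase of the methoxy member lies 12.1 kcal/mol above that of the trifluoromethyl member.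

What do the two transition states look like? The charges are IAO charges and the bond orders are of Wiberg's kind, in the IAO basis, at B3LYP-D3(BJ)/def2-SVP. The group stands on C4. The next bond to ask about is C3-C4. The share of its change in bond order that C3-C4 has made at the transition state of the methoxy member, 56%, is larger than that at the transition state of the trifluoromethyl member, 46%. Within each member, C3-C4 is further along than C5-C1 at the transition state of the methoxy member, and at the transition state of the trifluoromethyl member, C3-C4 is further along than C5-C1. Over at C5-C1 and the diene ends, the two members are about the same in the share of its change in bond order that C5-C1 has made, the charge on C5 and the charge on C3, all at the transition state.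

Where does the step end? Computed for the whole step, the reaction energy in electronic energy between the separate, relaxed molecules of the two sides at ωB97M-V/def2-TZVP//B3LYP-D3(BJ)/def2-SVP in the gas phase for the methoxy member, -23.0 kcal/mol, is higher than that for the trifluoromethyl member, -34.1 kcal/mol.

What charge sits on the dienophile carbons at the transition state? At C4, which bears the changed group, the charge on C4 at the transition state of the trifluoromethyl member, -0.16 e, is more negative than that at the transition state of the methoxy member, 0.10 e. At C1, which bears the aldehyde group in both members, the charge on C1 at the transition state of the methoxy member, -0.28 e, is more negative than that at the transition state of the trifluoromethyl member, -0.22 e. Which charge goes with the barrier in this pair?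

In this pair the lower barrier in electronic energy above the separated molecules at ωB97M-V/def2-TZVP//B3LYP-D3(BJ)/def2-SVP in the gas phase goes with the less negative charge on C1 at the transition state.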